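The nitrile sulfide `c1ccc([C:4]#[N+:1][S-:2])cc1` carries a phenyl ring on its carbon C4, with N1 in the middle and S2 at the other end; the formal positive charge stands on N1 and the formal negative charge on S2. The alkene `C1CC([CH:7]=[CH2:8])C1` has a cyclobutyl group on C7, while C8 is a bare methylene end. C4 and S2 are the two atoms of the dipole that take new bonds, and N1 takes none. Either alkene carbon can meet either end of the dipole, and this gives two orientations. On the substituted carbon at carbon path, `c1ccc([C:4]#[N+:1][S-:2])cc1.C1CC([CH:7]=[CH2:8])C1>>c1ccc([C:4]2=[N:1][S:2][CH2:8][C@@H:7]2C2CCC2)cc1`, C4-C7 and S2-C8 form, and the cyclobutyl group ends up on the ring carbon next to C4. On the substituted carbon at sulfur path, `c1ccc([C:4]#[N+:1][S-:2])cc1.C1CC([CH:7]=[CH2:8])C1>>c1ccc([C:4]2=[N:1][S:2][C@@H:7](C3CCC3)[CH2:8]2)cc1`, C4-C8 and S2-C7 form, and the cyclobutyl group ends up on the ring carbon attached to S2. Each product is a five-membered ring holding one sulfur and one nitrogen atom. On both paths the alkene bond between C7 and C8 drops to a single bond, and C4-N1 is drawn as a double bond in both products. The phenyl ring stays on C4 throughout, and the cyclobutyl group stays on C7.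

Which orientation should the structures prefer? The forecaster reasoned that neither partner carried strong polarising groups, and it reasoned that the electronic bias would come from the dipole itself. The forecaster thought that the frontier orbital of the dipole would have its largest lobe on sulfur. It argued that the decisive orbital interaction with an alkyl-substituted alkene would place C4 on C8 and sulfur on C7. The forecaster pictured the cyclobutyl group close to the phenyl ring if C7 were to bond to C4, and it reasoned that a substituent on the carbon bonding to sulfur would cost little. The forecaster expected that the substituted carbon at sulfur path would have the lower barrier. It judged that the gap between the paths would reflect a mild electronic bias and a secondary rather than tertiary group.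

What follows is electronic energy at ωB97M-V/def2-TZVP on geometries from B3LYP-D3(BJ)/def2-SVP in the gas phase, with each barrier counted from the separated molecules, wherever nothing else is named. On the barriers, the blind forecast that the substituted carbon at sulfur path would have the lower barrier holds: the barrier in electronic energy above the separated molecules at ωB97M-V/def2-TZVP//B3LYP-D3(BJ)/def2-SVP in the gas phase on the substituted carbon at sulfur path, 8.1 kcal/mol, is lower than that on the substituted carbon at carbon path, 9.2 kcal/mol. The blind forecast of 2.0 kcal/mol for the gap by which the substituted carbon at sulfur path would lie below the other, both barriers taken in electronic energy above the separated molecules at ωB97M-V/def2-TZVP//B3LYP-D3(BJ)/def2-SVP in the gas phase, came out 0.9 kcal/mol too large, which counts as a hit.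

Each path can now be followed to its transition state. The bond orders are of Wiberg's kind, in the IAO basis, at B3LYP-D3(BJ)/def2-SVP. C4-C7 has covered 29% of the way to its product bond order at the transition state of the substituted carbon at carbon path, and S2-C8 has covered 28% of the way to its product bond order. The two forming bonds have made 28% of their change in bond order on average, and this structure has a synchronicity of 0.98 at the transition state of the substituted carbon at carbon path. The other orientation is read with the same measures. C4-C8 has covered 28% of the way to its product bond order at the transition state of the substituted carbon at sulfur path, and S2-C7 has covered 23% of the way to its product bond order. The two forming bonds have made 25% of their change in bond order on average, and this structure has a synchronicity of 0.90 at the transition state of the substituted carbon at sulfur path.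

The two barriers can now be set side by side: the barrier in electronic energy above the separated molecules at ωB97M-V/def2-TZVP//B3LYP-D3(BJ)/def2-SVP in the gas phase of the substituted carbon at carbon path lies 1.1 kcal/mol above that of the substituted carbon at sulfur path. The substituted carbon at sulfur path is favoured over the substituted carbon at carbon path, of the paths computed.

What separates the two transition states? Bond progress is the next question: the mean share of their change in bond order that the two forming bonds have made at the transition state of the substituted carbon at sulfur path, 25%, and that at the transition state of the substituted carbon at carbon path, 28%, are about the same. As to the balance between the two new bonds, the synchronicity at the transition state of the substituted carbon at sulfur path, 0.90, is smaller than that at the transition state of the substituted carbon at carbon path, 0.98. The transition state is early in both paths. The products differ as well: the reaction energy in electronic energy between the separate, relaxed molecules of the two sides at ωB97M-V/def2-TZVP//B3LYP-D3(BJ)/def2-SVP in the gas phase on the substituted carbon at sulfur path, -53.9 kcal/mol, is lower than that on the substituted carbon at carbon path, -51.5 kcal/mol. A second pair of barriers completes the comparison: the barrier in electronic energy above the separated molecules at B3LYP-D3(BJ)/def2-SVP in the gas phase on the substituted carbon at carbon path, 4.7 kcal/mol, is higher than that on the substituted carbon at sulfur path, 3.3 kcal/mol.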